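The bonds to make and break can be read from the reaction as drawn, `FC(F)(F)[C:3]([O:1][C@@H:4](C1CC1)[CH:9]=[CH2:2])=[NH:5]>>FC(F)(F)[C:3](=[O:1])[NH:5][CH2:2]/[CH:9]=[CH:4]\C1CC1`: N5-C2 has to be made and O1-C4 has to be broken. As drawn, from left to right, this step is a [3,3]-sigmatropic rearrangement of an allylic imidate to an amide (the Overman type).

The reactant is built around C3, which carries a trifluoromethyl group, a single bond to O1 and a double bond to N5. N5 bears one hydrogen and has no bond to any carbon but C3. O1 links C3 to C4, the stereocentre of the molecule. C4 holds one hydrogen, a cyclopropyl ring and C9. C9 bears one hydrogen and is double-bonded to C2, a terminal methylene carbon. Read along the chain, the six atoms N5, C3, O1, C4, C9 and C2 hold all the changes; the cyclopropyl ring and the trifluoromethyl group stand on that chain as substituents and keep their own bonds from one side of the arrow to the other. N5 and C2 are the two ends of the chain, and the new bond joins those ends. O1-C4 breaks in the same step, and that bond is the middle link of the chain. C3-O1 rises to a double bond and N5-C3 drops to a single bond. C4-C9 rises to a double bond and C9-C2 drops to a single bond. The product is an amide: C3 now bears O1 as a carbonyl oxygen, and N5 keeps its hydrogen and now has C2 as a neighbour. C2 is a methylene carbon between N5 and C9, and C4, no longer a stereocentre, is an alkene carbon bearing the cyclopropyl ring, drawn cis to C2 across the new double bond.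

The geometries come from B3LYP-D3(BJ)/def2-SVP; the barriers, electronic energies in the gas phase, count from the reactant at its lowest located minimum. -2.8 kcal/mol: by so much this step's barrier moves from B3LYP-D3(BJ)/def2-SVP, 30.1 kcal/mol, to B3LYP-D3(BJ)/def2-TZVP, 27.3 kcal/mol. Of its class 85 steps are computed alike: for them that move has a median of -1.3 kcal/mol, and eight of ten lie between -2.3 kcal/mol and -0.1 kcal/mol: this step lies under the lower end of that span. In eight of ten or more of these steps the class's median, added to the barrier at B3LYP-D3(BJ)/def2-SVP, gave the barrier at B3LYP-D3(BJ)/def2-TZVP to within 1.2 kcal/mol: on a next step of the class computed alike allow for that much. On this step itself 30.1 kcal/mol with the median added gives 28.8 kcal/mol, 1.5 kcal/mol from the 27.3 kcal/mol at B3LYP-D3(BJ)/def2-TZVP: outside that allowance; taken as it is, the barrier at B3LYP-D3(BJ)/def2-SVP misses that at B3LYP-D3(BJ)/def2-TZVP by 2.8 kcal/mol; this step is one of the 85 steps counted. For steps of this kind the more reliable ωB97M-V/def2-TZVP puts the barrier about 7 kcal/mol higher than B3LYP-D3(BJ)/def2-TZVP does, which would make it about 34 kcal/mol for this step.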